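`C[C@@H:4]([O:2][CH:9]=[CH2:1])[CH:5]=[CH2:8]`

The C1-C8 bond forms between two terminal methylene carbons, and the O2-C4 bond breaks at the ether oxygen. The whole change, with its atom labels, is `C[C@@H:4]([O:2][CH:9]=[CH2:1])[CH:5]=[CH2:8]>>C/[CH:4]=[CH:5]/[CH2:8][CH2:1][CH:9]=[O:2]`. The drawings show which atoms are joined and how the double bond in the product is arranged, and this account stays with those two matters.

The reactant, `[CH2:1]=[CH:9][O:2][C@H:4](C)[CH:5]=[CH2:8]`, is an open-chain ether, and O2 links its two carbon fragments. On one side stands C9, which bears one hydrogen and is joined by a double bond to the methylene carbon C1. On the other side stands C4, a saturated carbon bearing one hydrogen, a methyl group and C5. C5 bears one hydrogen and is joined by a double bond to the methylene carbon C8. C4 is the one stereogenic centre of the reactant, and the drawing specifies its configuration. The methyl group is the one substituent other than hydrogen on the reacting atoms.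

Read along the chain, the reacting atoms run C1, C9, O2, C4, C5, C8. At the transition state they form a ring of six atoms, in a chair shape. Four other bonds change order in the same step. C9-O2 rises to a double bond and C4-C5 rises to a double bond, while C1-C9 drops to a single bond and C5-C8 drops to a single bond.

The product, `C/[CH:4]=[CH:5]/[CH2:8][CH2:1][CH:9]=[O:2]`, is an open-chain aldehyde, with O2 as the carbonyl oxygen on C9. C9 keeps its one hydrogen, and C1 and C8 are adjacent methylene carbons in the chain. The methyl group stays on C4, which is now an alkene carbon with one hydrogen. Across the double bond to C5, the methyl group and C8 are drawn on opposite sides. The product has no stereogenic carbon.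

For this reaction's class there is a card, counted over 43 reactions that we computed ourselves; as drawn, each is a Claisen-type [3,3]-sigmatropic rearrangement of an allyl vinyl or allyl aryl ether, sulfide or amine, and each has a path that joins its two ends; all of them are computed here along the path that passes through a chair-shaped saddle point and forms the new stereogenic double bond in the (E) form, and start from a 4-substituted allyl vinyl ether. The level is ωB97M-V/def2-TZVP//B3LYP-D3(BJ)/def2-SVP in the gas phase, the energies are electronic, and a barrier counts from the minimum at the reactant end of the path. The card's barriers have a median of 29.3 kcal/mol; eight of ten lie between 27.7 kcal/mol and 30.9 kcal/mol. How far such an estimate carries, the members show: left out in turn and given the median of the others, they are missed by 1.2 kcal/mol on the mean; for 86% of them the estimate lies within two kcal/mol. For this reaction the estimate, the median of the other members, is 29.3 kcal/mol. Computed for this reaction itself, the barrier is 30.3 kcal/mol. This barrier lies inside the span in which eight of ten of the card's barriers lie. The estimate missed by 1.0 kcal/mol, too low; that is about as large as the card's mean error of 1.2 kcal/mol. At the saddle point, C1-C8: between 2.38 Å and 2.52 Å in eight of ten of the card's reactions, 2.48 Å by the card's estimate, 2.38 Å in the calculation; O2-C4: between 1.92 Å and 1.97 Å in eight of ten of the card's reactions, 1.95 Å by the card's estimate, 1.94 Å in the calculation. By how far its bonds have changed, this is a central transition state.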